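Which groups sit on or next to the reacting atoms? The reactant `C[C:9](N[C:2](N)=[O:3])=[C:7](C)C` has an alkene whose carbon C9 bears one methyl group and a nitrogen, while C7 bears two methyl groups. That nitrogen is bonded to the carbonyl carbon C2, which also carries an amino group and the doubly bonded oxygen O3. One atom, the nitrogen, separates C9 and C2.

Which bonds have to change? The product `C[C:9]12N[C:2]1(N)[O:3][C:7]2(C)C` shows two new single bonds. C2-C9 forms, which makes a ring of three atoms with the bridging nitrogen. C7-O3 forms, which makes a ring of four atoms from C9, C2, O3 and C7. C9-C7 drops to a single bond, and C2-O3 drops to a single bond. The four reacting atoms form a ring of four at the transition state, and the two small rings of the product share the C2-C9 edge.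

What would one expect from the drawings alone? The forecaster reasoned that the fused small rings would be costly and that the transition state would pay part of that cost. It thought the electronic pairing of the four atoms poor, and it expected the three methyl groups to add to the climb. The forecaster concluded that the barrier should lie well above those of allowed ring closures. On geometry, the forecaster argued that C2 and C9 should be close from the beginning, so their bond could develop readily. It thought that C7 and O3 would have a greater gap to close, so C2-C9 was expected to be the more developed bond and the one with the smaller distance.

How long are the two forming bonds at the saddle point? The calculation gives C2-C9 at 1.65 Å and C7-O3 at 2.08 Å at the transition state. On the carbon-carbon distance: the forecast of 1.85 Å for C2-C9 was 0.20 Å too long. On the carbon-oxygen distance: the forecast of 2.05 Å for C7-O3 was 0.03 Å too short, which counts as a hit.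

How far has each bond changed there? A word on the measures: bond orders are Wiberg bond orders in the IAO basis and charges are IAO charges, at B3LYP-D3(BJ)/def2-SVP on the data set's geometries. The calculation gives a bond order of 0.58 for C2-C9 at the transition state and a bond order of 0.34 for C7-O3. In shares of the change, C2-C9 has made 63% of its change in bond order, and C7-O3 has made 37% of its change in bond order. On the two forming bonds set side by side: the blind forecast that C2-C9 would be further along than C7-O3 at the transition state has the numbers leaning in its favour: they put C2-C9 ahead, though not by enough on every measure for a firm call. The two former double bonds show a bond order of 1.16 for C9-C7 at the transition state and a bond order of 1.20 for C2-O3.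

Which side does the saddle point look like? Here on average the two forming bonds stand at 50% of their change in bond order, and the saddle point is central.

How is charge spread over the four-atom ring? The calculation finds a charge of 0.24 e on C7 at the transition state and a charge of -0.61 e on O3.

How high is the barrier? For what comes next, energies are given in electronic energy at B3LYP-D3/TZVP in the gas phase, unless something else is named, and a barrier is counted from the reactant as the data set optimised it on its own. The energies are the RGD1 data set's own, at B3LYP-D3/TZVP; the set assigned the saddle point to this reaction with a trained classifier and reports no path followed from it at a DFT level; bond orders and charges are ours, at B3LYP-D3(BJ)/def2-SVP on the data set's geometries. The calculation gives an 85.2 kcal/mol barrier in electronic energy at B3LYP-D3/TZVP in the gas phase (above the reactant as the data set optimised it on its own). On that height: the blind forecast of 70.0 kcal/mol for the barrier in electronic energy at B3LYP-D3/TZVP in the gas phase (above the reactant as the data set optimised it on its own) was 15.2 kcal/mol too low.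

How do the two sides compare? The calculation gives a reaction energy in electronic energy at B3LYP-D3/TZVP in the gas phase (between the molecules of the two sides, each as the data set optimised it on its own) that comes to 54.0 kcal/mol. For the way back, the calculation gives a reverse barrier in electronic energy at B3LYP-D3/TZVP in the gas phase (above the product as the data set optimised it on its own) that comes to 31.2 kcal/mol.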